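Two bonds have to be made in `c1cc([C:8]([CH:3]=[C:5]=[O:1])=[O:6])ccn1.CO[C:2]#[CH:4]>>CO[c:2]1[o:6][c:8](-c2ccncc2)[cH:3][c:5](=[O:1])[cH:4]1`: O6-C2 and C5-C4. As drawn, from left to right, this step is a [4+2] cycloaddition of an alpha-oxoketene with an alkyne to a 4H-pyran-4-one. The left-hand molecule has a ketene unit, O1, C5 and C3, attached to the ketone carbon C8, whose oxygen is O6. C8 also carries a pyridine ring, joined through the ring carbon opposite the nitrogen. The other molecule on the left is methoxyethyne, an alkyne with a methoxy group on C2 and a hydrogen on C4. On the right stands a single molecule, a pyranone with a pyridine ring on it.

The two reacting ends of the ketene partner are the ketone oxygen O6 and the ketene carbon C5. O6 bonds to C2, the alkyne carbon with the methoxy group, and C5 bonds to C4, the alkyne carbon with the hydrogen. The new six-membered ring runs O6, C8, C3, C5, C4, C2, with O6 as the ring oxygen and C5 as the ring ketone carbon, bearing O1. No pair of atoms bonded on the left comes apart on the right. The bonds that are drawn differently are all inside the new ring. C2-C4 goes from a triple bond to a double bond. O6-C8 drops to a single bond, and C3-C5 drops to a single bond. C8-C3 rises to a double bond. In the product the methoxy group and the pyridine ring stand on the two ring carbons joined to O6.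

Everything here is at B3LYP-D3(BJ)/def2-SVP in the gas phase, the geometries and harmonic frequencies too; the class is one in which two molecules become one; each reaction energy is the difference between the separate, relaxed molecules of the two sides: what the product side has, less what the reactant side has; free energies are for ideal gases at 298.15 K, each species at 1 atm. The correction of this step is +19.7 kcal/mol: its reaction energy is -76.5 kcal/mol in electronic energy and -56.8 kcal/mol in free energy. +15.6 kcal/mol is the entropy term by itself: two freely moving molecules have become one, which trades translation and rotation for vibration; beside the entropy term stands +4.1 kcal/mol of zero-point energy and thermal enthalpy. Over 22,021 computed steps of every class in which two molecules become one (up to 28 non-hydrogen atoms), the median correction is +18.1 kcal/mol, four in five from +16.1 kcal/mol to +19.7 kcal/mol; where no class is known, add 18.1 kcal/mol to the electronic reaction energy and keep a margin of 2.0 kcal/mol. The margin is too narrow for some kinds of joining, though, whose correction is only about 15 kcal/mol. Counting this class alone, 277 steps give a median correction of +18.8 kcal/mol, four in five between +17.5 kcal/mol and +20.1 kcal/mol; this step lies inside that range. On a further step of the class the estimate of the reaction energy in free energy is its electronic reaction energy plus 18.8 kcal/mol, give or take 1.3 kcal/mol (how far that range reaches from its median); it is the correction's spread that the margin measures: how accurate the reaction energy is at this level is another matter. For this step the coarser estimate is -58.4 kcal/mol, the computed value -56.8 kcal/mol: 1.6 kcal/mol away, inside the coarser rule's margin of 2.0 kcal/mol. The class's rule, worked likewise: -76.5 kcal/mol plus 18.8 kcal/mol gives -57.7 kcal/mol, 0.9 kcal/mol from the computed -56.8 kcal/mol, inside the class's margin of 1.3 kcal/mol; on this step the class's rule is the closer of the two.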